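`CC(C)/[CH:8]=[S+:1]/[O-:7].C/[CH:9]=[CH:6]\C(F)(F)F>>CC(C)[C@@H:8]1[S:1][O:7][C@@H:9](C)[C@H:6]1C(F)(F)F`

`CC(C)/[CH:8]=[S+:1]/[O-:7].C/[CH:9]=[CH:6]\c1ccoc1>>CC(C)[C@@H:8]1[S:1][O:7][C@@H:9](C)[C@H:6]1c1ccoc1`

Taken from left to right as drawn, the one reaction is a 1,3-dipolar cycloaddition of a sulfine (a thiocarbonyl oxide) to an alkene and so is the other.

Both reactions share one left-hand partner, the sulfine `CC(C)/[CH:8]=[S+:1]/[O-:7]`, in which C8 carries an isopropyl group and a double bond to S1, and S1, with a formal positive charge, is joined to O7, with a formal negative charge. In both, the other partner has a double bond C6-C9 with a methyl group on C9: `C/[CH:9]=[CH:6]\C(F)(F)F` in the trifluoromethyl member, `C/[CH:9]=[CH:6]\c1ccoc1` in the 3-furyl member. The right-hand side of each reaction is a single molecule with a ring of five atoms, C8, S1, O7, C9 and C6: `CC(C)[C@@H:8]1[S:1][O:7][C@@H:9](C)[C@H:6]1C(F)(F)F` for the trifluoromethyl member, `CC(C)[C@@H:8]1[S:1][O:7][C@@H:9](C)[C@H:6]1c1ccoc1` for the 3-furyl member. Two bonds stand there that the left-hand side lacks, C8-C6 and O7-C9. C8-S1 drops to a single bond, C6-C9 drops to a single bond, and the formal charges on S1 and O7 are gone. The one group that is changed is the substituent on C6, a trifluoromethyl group in one member and a 3-furyl group in the other. On each side it sits directly on C6, an atom whose bonds change: at one end of the double bond on the left, and on the ring carbon joined to C8 and C9 on the right.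

Both reaction energies are defined alike: the difference between the separate, relaxed molecules of the two sides, with the left-hand side subtracted; reaction energies are ranked with their signs, the more negative being the lower, and not ranked at 1.0 kcal/mol or less apart; reactants and products keep the structures optimised at B3LYP-D3(BJ)/def2-SVP, at whichever level their energy is computed; gas phase and electronic energy are common to the four reaction energies.

For the reaction energy at B3LYP-D3(BJ)/def2-SVP the calculation returns -48.2 kcal/mol for the trifluoromethyl member and -44.0 kcal/mol for the 3-furyl member, so that the trifluoromethyl member lies 4.2 kcal/mol lower.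

The reaction energies at B3LYP-D3(BJ)/def2-TZVP are -27.8 kcal/mol (the trifluoromethyl member) and -25.8 kcal/mol (the 3-furyl member); the difference comes to 2.0 kcal/mol, and the lower value belongs to the trifluoromethyl member.

On paper, the 3-furyl member's reaction forwards and the trifluoromethyl member's backwards add up to an exchange, whose energy is the 3-furyl member's reaction energy less the trifluoromethyl member's.

On going from B3LYP-D3(BJ)/def2-SVP to B3LYP-D3(BJ)/def2-TZVP the reaction energy of the trifluoromethyl member shifts by +20.4 kcal/mol, the one of the 3-furyl member by +18.2 kcal/mol; that takes the difference from +4.2 kcal/mol to +2.0 kcal/mol: a change of 2.2 kcal/mol.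

For 480 pairs from 376 reactions of the class, 0.6 kcal/mol is the median size of a difference's change, 18.3 kcal/mol that of a reaction energy's shift; in eight pairs out of ten the change is 1.5 kcal/mol or less; a lower member can be named at B3LYP-D3(BJ)/def2-SVP in 374 pairs: at B3LYP-D3(BJ)/def2-TZVP the same member is lower in 329, the other in 2, and the call is too close in 43; this pair was itself counted.

If a further pair from the class is to be judged, take the difference at B3LYP-D3(BJ)/def2-TZVP to be its value at B3LYP-D3(BJ)/def2-SVP: within 1.5 kcal/mol of that value eight times out of ten; the lower member stays the lower in 329 of 374 pairs that can be ranked; for a single reaction energy the median shift is 18.3 kcal/mol, two times the difference's 0.6 kcal/mol or more; what is measured is the change of level, not the error of either level.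

Carried over unchanged, this pair's difference would be off by 2.2 kcal/mol, outside the 1.5 kcal/mol allowed; the ranking is the same both times: the trifluoromethyl member lies lower at B3LYP-D3(BJ)/def2-SVP and at B3LYP-D3(BJ)/def2-TZVP.

How often such an estimate holds was counted on some computed cases of the class; for further cases it may hold less often.

With the geometries unchanged, a better level, ωB97M-V/def2-TZVP, gives reaction energies of -38.2 kcal/mol for the trifluoromethyl member and -36.7 kcal/mol for the 3-furyl member.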